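The bonds to be made and broken stand in `N[C@@H:5]([CH:4]=O)[C@@H:8](N)[CH:7]=O>>N/[CH:5]=[CH:8]/N.O=[CH:4][CH:7]=O`: C7-C4 forms, and C8-C7 and C5-C4 break. Its class: steps of two public data sets, computed anew, in which bonds between the same elements form, break and change their order in the same pattern. The reactant, `N[C@@H:5]([CH:4]=O)[C@@H:8](N)[CH:7]=O`, is an open-chain dialdehyde of four carbon atoms, linked in the order C4, C5, C8, C7. The chain ends, C4 and C7, are formyl carbons, each bearing one hydrogen and a double bond to oxygen. The inner atoms, C5 and C8, each bear one hydrogen and one amino group, and both are drawn as stereocentres. The two halves of the chain carry the same groups, the reactant holds no ring, and no atom in it has a formal charge. The bonds that break are those linking each formyl carbon to its amino-bearing neighbour, and the bond that forms links the two formyl carbons directly. C8-C5 rises to a double bond. The carbon-oxygen double bonds, the carbon-nitrogen bonds and the carbon-hydrogen bonds are the same on both sides of the equation as drawn. At the saddle point the reacting atoms C4, C5, C8 and C7 form a ring of four atoms. One molecule of reactant gives two neutral molecules, neither with a ring: `N/C=C/N`, an ethene with one amino group on each carbon, the two drawn trans across the new double bond, and glyoxal, `O=CC=O`, in which the former chain ends now stand joined as a dialdehyde of two carbons. Geometries from B3LYP-D3(BJ)/def2-SVP; on them electronic energies in the gas phase, barriers from the minimum at the reactant end of the path. The barrier of this step: 56.9 kcal/mol at B3LYP/def2-SVP; 56.4 kcal/mol at B3LYP-D3(BJ)/def2-SVP; the move, -0.5 kcal/mol. Over 413 steps of the class, computed alike, that change has a median of -0.5 kcal/mol; its middle eight tenths run from -1.3 kcal/mol to +0.1 kcal/mol: this step lies inside that span. The class's median move, -0.5 kcal/mol, is small: what counts on a next step of this class computed alike is the allowance: the barrier at B3LYP/def2-SVP with the median added came within 0.8 kcal/mol of the barrier at B3LYP-D3(BJ)/def2-SVP in eight of ten or more of these steps. For this step the sum is 56.4 kcal/mol and the barrier at B3LYP-D3(BJ)/def2-SVP 56.4 kcal/mol: 0.0 kcal/mol apart, within the allowance; taken as it is, the barrier at B3LYP/def2-SVP misses that at B3LYP-D3(BJ)/def2-SVP by 0.5 kcal/mol; this step is itself among the 413 steps counted.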